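`c1ccc([C:9]2=[CH:3][C:2](=[O:8])[C:1](=[O:6])[O:7]2)c(C2OCCO2)c1>>c1ccc([C:9]([CH:3]=[C:2]=[O:8])=[O:7])c(C2OCCO2)c1.[C-:1]#[O+:6]`

`CCOc1ccccc1[C:9]1=[CH:3][C:2](=[O:8])[C:1](=[O:6])[O:7]1>>CCOc1ccccc1[C:9]([CH:3]=[C:2]=[O:8])=[O:7].[C-:1]#[O+:6]`

The two reactions drawn here belong to one class: read from left to right, each is a loss of carbon monoxide from a furan-2,3-dione to an alpha-oxoketene.

The single change between the two structures lies on the benzene ring: the 1,3-dioxolan-2-yl member carries a 1,3-dioxolan-2-yl group at the position where the ethoxy member carries an ethoxy group. The 1,3-dioxolan-2-yl group is a saturated five-membered ring with two oxygen atoms, bound through the carbon between those oxygens; the ethoxy group is bound through its oxygen. In each member the group stands on the benzene carbon ortho to the one that bears C9. It therefore sits further off, neither on a reacting atom nor next to one, and none of its own bonds changes. The reacting part of each reactant is a five-membered ring of C9, C3, C2, C1 and O7, with carbonyl oxygens O6 on C1 and O8 on C2 and a ring double bond C3-C9. Two bonds break, O7-C1 and C1-C2, and no new bond forms between separate atoms. C1-O6 rises to a triple bond, O7-C9 rises to a double bond, C2-C3 rises to a double bond, and C3-C9 drops to a single bond. The products of each reaction are carbon monoxide, made of C1 and O6, and an open-chain alpha-oxoketene, which keeps the substituted benzene ring on C9.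

The kind of energy and the level stay the same throughout: electronic energy, at B3LYP-D3(BJ)/def2-SVP; both media use one set of geometries, optimised in the gas phase; which barrier is the lower is said only for gaps over 1.0 kcal/mol; both members' barriers are counted from the reactant at its lowest located minimum.

The barriers in the gas phase are 29.9 kcal/mol for the 1,3-dioxolan-2-yl member and 30.9 kcal/mol for the ethoxy member; the gap, 1.0 kcal/mol, is too close to call.

For the 1,3-dioxolan-2-yl member the barrier in a conductor-like polarizable continuum model of acetonitrile is 32.9 kcal/mol, for the ethoxy member it is 34.7 kcal/mol; the gap is 1.8 kcal/mol, and the lower barrier is the 1,3-dioxolan-2-yl member's.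

The 1,3-dioxolan-2-yl member's barrier moves by +3.0 kcal/mol from the gas phase to the conductor-like model of acetonitrile, the ethoxy member's by +3.8 kcal/mol; with its sign, as the ethoxy member's barrier less the 1,3-dioxolan-2-yl member's, the gap reads +1.0 kcal/mol and then +1.8 kcal/mol: a move of 0.8 kcal/mol.

Among 345 counted pairs that 238 reactions of the class form, a single barrier moves by a median of 3.0 kcal/mol, the gap of a pair by a median of 0.4 kcal/mol, signs left aside; eight of ten gaps stay within 0.9 kcal/mol; among the 196 pairs with a called gap in the gas phase the order is the same in the conductor-like model of acetonitrile for 183, the other way round for none and too close to call for 13; this pair is among those counted.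

Turning to a further pair of the class, take the gap in the gas phase as the estimate of the gap in the conductor-like model of acetonitrile, usually to within 0.9 kcal/mol; a single barrier is another matter: its median move, 3.0 kcal/mol, is at least twice the gap's, 0.4 kcal/mol; how true the continuum model is lies outside these numbers.

Here the gap moves by 0.8 kcal/mol, which is within the allowance of 0.9 kcal/mol; the order of the two is too close to call in the gas phase and called in the conductor-like model of acetonitrile, with the 1,3-dioxolan-2-yl member the lower.

How often such an estimate holds was counted on some computed cases of the class; for further cases it may hold less often.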